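I start with what is drawn. The reactant is `C[C:2](C)=[N:3][C@@H:6](C)[N:5](C)N`. C2 carries two methyl groups and is doubly bonded to N3. N3 is singly bonded to C6. C6 bears a methyl group, a hydrogen and N5. N5 bears a methyl group and an amino group. The product is `C[C:2](C)(/[N:3]=[CH:6]/C)[N:5](C)N`. There N5 sits on C2, and the double bond lies between N3 and C6.

Now the bookkeeping. N5-C2 forms. C6-N5 breaks. C2-N3 drops to a single bond. C6-N3 rises to a double bond. The reacting atoms C2, N3, C6 and N5 make a ring of four atoms at the transition state. N5 moves from one neighbour of N3 to the other.

What would one expect from the structures alone? The forecaster reasoned that the lone pair on N5 adds to C2 while the lone pair on N3 pushes N5 off C6. It reasoned that all of this passes through one cyclic arrangement, so the path should run in a single stage. The forecaster argued that the four-centre geometry is awkward, since N5 would have to reach C2 while still attached to C6. The forecaster thought that a hydrazine nitrogen is both a good nucleophile and a tolerable leaving group, which should ease the cost. It reasoned that the two methyl groups on C2 would hinder the attack. The forecaster judged the step to be near thermoneutral, and it expected the transition state to lie near the middle of the path. The forecaster pictured N5 beginning to bond to C2 while its link to C6 stays largely intact, so the forming bond should change before the breaking one.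

I need conventions before I walk the path. For energies: unless something else is named, an energy here is an electronic energy at B3LYP-D3(BJ)/def2-SVP in the gas phase, and a barrier is counted from the minimum at the reactant end of the path. For the bonding: charges are IAO charges and bond orders are Wiberg bond orders in the IAO basis.

I begin at the reactant end of the stretch and look at the two distances from N5. In the calculation, at 2% of the stretch of the path in which the bonds change the electronic energy at B3LYP-D3(BJ)/def2-SVP in the gas phase is 38.7 kcal/mol above the minimum at the reactant end of the path, with N5-C2 at 2.26 Å (bond order 0.08), C6-N5 at 1.52 Å (0.93).

Next I go to the middle and look at the same two bonds again. There, at 50% of that stretch the energy is 56.4 kcal/mol, with N5-C2 at 1.73 Å (bond order 0.66), C6-N5 at 1.66 Å (0.73).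

Where is the top? The transition state lies at 53% of the stretch of the path in which the bonds change. On its position: the blind forecast that the transition state would be central holds: judged by how far the bond changes have come, the transition state is central.

Which of the two bonds to N5 is further along there? The computed bond orders say that at the transition state, C6-N5 is less advanced than N5-C2. I check the midpoints of change. N5-C2 is half changed at 37% of the stretch of the path in which the bonds change. C6-N5 is half changed at 66% of that stretch. As for the sequence, the blind forecast that N5-C2 would change before C6-N5 along the path holds: along the path N5-C2 changes before C6-N5.

How many stages does the path have? The forecast that the path would run in one stage holds: the path has a single stage.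

How high is the climb? The path's own level yields a barrier in electronic energy above the minimum at the reactant end of the path at B3LYP-D3(BJ)/def2-SVP in the gas phase that comes to 56.4 kcal/mol. A single-point energy on the same geometries leads to a barrier in electronic energy above the minimum at the reactant end of the path at ωB97M-V/def2-TZVP//B3LYP-D3(BJ)/def2-SVP in the gas phase that comes to 53.5 kcal/mol. Concerning the height, the blind forecast of 38.0 kcal/mol for the barrier in electronic energy above the minimum at the reactant end of the path at B3LYP-D3(BJ)/def2-SVP in the gas phase was 18.4 kcal/mol too low.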